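`C[C:3](C)=[N+:5](Cc1ccccc1)[BH3-:8]`

Two methyl groups sit on C3 and a benzyl group, a methylene bearing a phenyl ring, sits on N5 in the reaction as drawn: `C[C:3](C)=[N+:5](Cc1ccccc1)[BH3-:8]>>C[CH:3](C)[N:5](Cc1ccccc1)[BH2:8]`. As drawn, from left to right, this step is a hydride shift from boron to carbon in the Lewis adduct of a borane and an imine. The step starts from the Lewis adduct of the borane and the imine, and the B-N bond stays; the saddle point and the path are computed here for that adduct alone, in the gas phase. The left side is a single molecule, an adduct that carries two formal charges: plus on N5 and minus on B8. In it, C3 and N5 make up the imine part, and B8 with its hydrogens makes up the borane part. C3 is tied to N5 by a double bond and bears no hydrogen. B8 bears three hydrogens, and H8 is one of them. The right side is again a single molecule, now with no formal charge on any atom. There C3 bears the former H8 and stands at the centre of an isopropyl group, while B8 bears the two remaining hydrogens. One bond is new on the product side, H8-C3, and one is gone, B8-H8. C3-N5 drops to a single bond. C3 has three bonded neighbours on the left and four on the right; the count at B8 is four on the left and three on the right. In this class one molecule becomes another; everything here is at B3LYP-D3(BJ)/def2-SVP in the gas phase, the geometries and harmonic frequencies too; a reaction energy here is the product side's energy less the reactant side's, taken between the reactant and the product, each at its lowest located minimum. In electronic energy the reaction energy is -23.1 kcal/mol, with zero-point energy -20.6 kcal/mol: this step's correction comes to +2.5 kcal/mol. Every vibration keeps some energy even at absolute zero, its zero-point energy; the number of molecules stays the same, so no free motion is traded for vibration: the correction comes from vibrations that have grown stiffer or softer. For the 14,077 computed steps of whatever class in which one molecule becomes another, the largest with 26 non-hydrogen atoms, the corrections have their median at 0.0 kcal/mol; -0.9 kcal/mol to +1.8 kcal/mol holds four in five; without a class to go by, the estimate is the electronic reaction energy itself, give or take 1.8 kcal/mol. Within the class, over 90 counted steps, the correction has its median at +1.8 kcal/mol; +1.1 kcal/mol to +2.8 kcal/mol holds four of five; this step lies inside that range. With the class known, add 1.8 kcal/mol to a further step's electronic reaction energy to get the one with zero-point energy, with a margin of 1.0 kcal/mol (how far that range reaches from its median); both margins are on the correction between the two kinds of energy, neither on the level's own error. Worked on this step, the rule by the count of molecules keeps -23.1 kcal/mol; computed: -20.6 kcal/mol; 2.5 kcal/mol apart, outside the count's margin of 1.8 kcal/mol. With the class's median instead, -23.1 kcal/mol plus 1.8 kcal/mol makes -21.3 kcal/mol, 0.7 kcal/mol away from the computed -20.6 kcal/mol, inside the class's margin of 1.0 kcal/mol; the nearer estimate is the class's.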